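At the reactant end of the path stand two separate molecules, the diazo compound `CC=[N+]=[N-]` and the alkyne `C#CCC(C)C`. The reaction as drawn is `C[CH:4]=[N+:3]=[N-:9].CC(C)C[C:8]#[CH:6]>>CC(C)C[C:8]1=[CH:6][C@@H:4](C)[N:3]=[N:9]1`. The step drawn here, read from left to right, is a 1,3-dipolar cycloaddition of a diazo compound to an alkyne.

Read the left side by its labels. In the diazo compound, C4 carries a methyl group and one hydrogen and is joined by a double bond to N3. N3 bears the formal positive charge and is joined by a double bond to the terminal N9, which bears the formal negative charge. In the alkyne, C6 carries the terminal hydrogen and a triple bond to C8, and C8 carries the isobutyl group.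

On the right side stands `CC(C)C[C:8]1=[CH:6][C@@H:4](C)[N:3]=[N:9]1`, which holds a ring of five atoms. Going round it from C4 one meets N3, N9, C8 and C6. Two bonds form, C4-C6 and N9-C8. Each joins one end of the three-atom chain C4, N3, N9 to one end of the alkyne unit. C4-N3 drops to a single bond. C6-C8 is drawn as a double bond in the ring. C6 keeps its hydrogen, C8 keeps the isobutyl group, and C4 keeps its methyl group and hydrogen. N3 and N9 stand joined by a double bond, and both formal charges are gone.

Energies and bond orders now come in. The setting, unless another is named: electronic energy, B3LYP-D3(BJ)/def2-SVP, the gas phase, with a barrier measured from the complex of the two partners. By bond order is meant the Wiberg bond order in the IAO basis.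

Where on the path does the transition state lie? The transition state lies at 29% of the stretch of the path in which the bonds change.

What lengths and bond orders do C4-C6 and N9-C8 have at that place? The point at 29% of the stretch of the path in which the bonds change has an electronic energy at B3LYP-D3(BJ)/def2-SVP in the gas phase of 16.4 kcal/mol above the complex of the two partners, with 2.23 Å for C4-C6 (bond order 0.30), 2.39 Å for N9-C8 (0.22).

How high is that transition state? The climb comes out as a barrier of 16.4 kcal/mol above the complex of the two partners, in electronic energy at B3LYP-D3(BJ)/def2-SVP in the gas phase. Beside it stands a barrier of 18.1 kcal/mol above the complex of the two partners, in electronic energy at ωB97M-V/def2-TZVP//B3LYP-D3(BJ)/def2-SVP in the gas phase.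

How far have the two new bonds come at the transition state? At the transition state the two forming bonds stand, on average, at 25% of their change in bond order; under 40% counts as early and over 60% as late, so it is early; the per cent of the stretch measures something else, the place on the way. Along the path the bonds change in one stage.

Next come the atom pairs C4 and C6, and N9 and C8, on the product side of the transition state. The point at 49% of the stretch of the path in which the bonds change has an electronic energy at B3LYP-D3(BJ)/def2-SVP in the gas phase of 8.6 kcal/mol above the complex of the two partners, with 1.97 Å for C4-C6 (bond order 0.64), 2.19 Å for N9-C8 (0.48).

Then to C4-C6 and N9-C8 once more. The point at 96% of that stretch has an energy of -38.1 kcal/mol, with 1.53 Å for C4-C6 (bond order 1.00), 1.61 Å for N9-C8 (0.95). The path goes on beyond the point at 96% of that stretch: the energy there is still 12.5 kcal/mol above the minimum at the product end of the path. The calculation gives a reaction energy that comes to -50.6 kcal/mol between the minima at the two ends of the path, in electronic energy at B3LYP-D3(BJ)/def2-SVP in the gas phase.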